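Two ketone groups are bonded directly to each other in the reaction `CC(N)C[C:3](=O)[C:7](C)=[O:9]>>CC(N)C[C:3](=O)/[O+:9]=[C-:7]/C`, through their carbonyl carbons C3 and C7. In this step, as in every member of its class, a carbon-oxygen bond forms and a carbon-carbon bond breaks; the members are steps that start from one molecule, all from two public data sets and recomputed here. The class takes in which changing bonds share an atom and leaves out all else in a structure; in size the members go up to 9 non-hydrogen atoms. The reactant is an uncharged open-chain diketone. C3 carries its own carbonyl oxygen and a methylene group; that methylene group is attached to a carbon bearing an amino group and a methyl group. C7 carries the carbonyl oxygen O9 and a methyl group. The three reacting atoms are C3, C7 and O9: in the reactant, C3 is bonded to C7, C7 is bonded to O9, and no bond joins C3 to O9. Between the two drawings the C3-O9 bond forms and the C3-C7 bond breaks. At the saddle point of the step, C3, C7 and O9 form a ring of three atoms. The product has a new carbon-oxygen link through which O9 bridges C3 and C7: C3 bears its carbonyl oxygen, the methylene group and O9; O9 bears a formal positive charge and a double bond to C7; and C7 bears a formal negative charge and the methyl group, with no further neighbour. The two barriers are taken from the minimum at the reactant end of the path; one level serves throughout, B3LYP-D3(BJ)/def2-SVP, for geometries and harmonic frequencies too; free energies are for an ideal gas at 1 atm, 298.15 K; in this class one molecule passes through the saddle point. From electronic to Gibbs free energy a barrier adds three changes: zero-point energy, thermal enthalpy, and entropy times minus the temperature. -1.3 kcal/mol: that is the correction of this step, whose barrier is 66.2 kcal/mol in electronic energy and 64.9 kcal/mol in free energy. Four in five of 44 counted steps of the class show a correction from -2.9 kcal/mol to -1.0 kcal/mol, median -2.0 kcal/mol; this step's correction lies inside that range. To estimate a further step of this class, take 2.0 kcal/mol off its electronic barrier and expect to be within 1.0 kcal/mol, as for at least four in five counted steps. Applied here the rule yields 64.2 kcal/mol, the calculation 64.9 kcal/mol; that leaves 0.7 kcal/mol, which is inside the margin.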